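Start with what is drawn. Partner A is `C=CC[N:5]=[N+:2]=[N-:4]`, which bears N2, N4 and N5, and partner B is `C/[CH:8]=[CH:6]/C=O`, which bears C6 and C8. N5 carries the allyl group, N2 is the central nitrogen with the formal positive charge, and N4 is the terminal nitrogen with the formal negative charge. In the other molecule C8 bears a methyl group and C6 bears the aldehyde group.

Which bonds have to be made? N5-C8 forms and N4-C6 forms, and the product `C=CCN1N=N[C@H](C=O)[C@H]1C` is a ring of five atoms. The whole step reads `C=CC[N:5]=[N+:2]=[N-:4].C/[CH:8]=[CH:6]/C=O>>C=CC[N:5]1[N:2]=[N:4][C@H:6](C=O)[C@H:8]1C`.

What would one expect from these structures alone? The forecaster reasoned that the aldehyde group makes the alkene electron poor, so that the azide should donate into the empty orbital of the enal. It reasoned that this orbital is largest on C8 and that the azide donates most strongly from N5. N5-C8 was therefore expected to be the further developed of the two new bonds. The forecaster thought that the methyl group on C8 would push against the allyl group on N5, so the two lengths should differ only slightly. A moderately demanding climb was expected, because in the forecaster's view the azide must bend and the alkene must pyramidalize before the new bonds give much back.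

How does the saddle point look? The reacting atoms form a ring of five atoms there, with the aldehyde carbonyl group turned s-cis to the reacting C6-C8 double bond, and the optimised structure has 2.01 Å for N5-C8 and 2.30 Å for N4-C6 at the transition state. For the bond at the methyl-bearing carbon, the forecast of 2.15 Å for N5-C8 came out 0.14 Å too long, which counts as a hit. The forecast of 2.28 Å for N4-C6 came out 0.02 Å too short, which counts as a hit.

How far has each bond come? A convention is needed here: by bond order is meant the Wiberg bond order in the IAO basis, by charge the IAO charge, at B3LYP-D3(BJ)/def2-SVP. In these terms N5-C8 stands at 42% of its change in bond order at the transition state, and N4-C6 stands at 29% of its change in bond order. On the question of which bond has come further, the blind forecast that N5-C8 would be further along than N4-C6 at the transition state has the numbers leaning in its favour: they put N5-C8 ahead, though not by enough on every measure for a firm call. Between reactants and product, the saddle point is early.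

What does bending each molecule into shape cost? For all energies, energies are given in electronic energy at ωB97M-V/def2-TZVP//B3LYP-D3(BJ)/def2-SVP in the gas phase, unless something else is named, and a barrier is counted from the complex of the two partners. The calculation finds that the electronic distortion energy of partner B at B3LYP-D3(BJ)/def2-SVP in the gas phase, 9.4 kcal/mol, is smaller than that of partner A, 18.7 kcal/mol. Set against these costs is an electronic interaction energy of -19.5 kcal/mol between the two distorted partners at the transition state at B3LYP-D3(BJ)/def2-SVP in the gas phase.

How high is the climb? Over the saddle point the step has a barrier of 19.1 kcal/mol in electronic energy above the complex of the two partners at ωB97M-V/def2-TZVP//B3LYP-D3(BJ)/def2-SVP in the gas phase. As to that height, the blind forecast of 19.0 kcal/mol for the barrier in electronic energy above the complex of the two partners at ωB97M-V/def2-TZVP//B3LYP-D3(BJ)/def2-SVP in the gas phase came out 0.1 kcal/mol too low, which counts as a hit.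

Where does the step end? The ring closure comes with a reaction energy of -23.8 kcal/mol in electronic energy between the minima at the two ends of the path at ωB97M-V/def2-TZVP//B3LYP-D3(BJ)/def2-SVP in the gas phase.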